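`CN1CCN(CC1)c1c(OC)[c:6]([Cl:2])nc(n1)NC.c1[n-:5]ccc1`

Look at the substrate as drawn. On the pyrimidine ring, C6 carries the chlorine Cl2. One ring neighbour of C6 bears a methoxy group and the other is a ring nitrogen. The methylamino and methylpiperazinyl groups sit on the two remaining ring carbons.

The pyrrolide member is drawn as `CN1CCN(CC1)c1c(OC)[c:6]([Cl:2])nc(n1)NC.c1[n-:5]ccc1>>CNc1nc(N2CCN(C)CC2)c(OC)[c:6](-[n:5]2cccc2)n1.[Cl-:2]`. Its partner is `c1cc[n-:5]c1`, which attacks through N5: C6-N5 forms and C6-Cl2 breaks, and chloride leaves. The other member keeps this substrate and swaps the partner for the pyrazolide, `c1c[n-]nc1`. That swap touches the reacting atom directly, as one ring neighbour of N5 is now a nitrogen where the pyrrolide has a carbon. Each step is an attack of an anion at a halogen-bearing aromatic carbon.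

From the structures one would expect the pyrrolide to be the stronger base. The forecaster reasoned that the pyrazolide would spread its charge over two nitrogens. It argued that the forming bond would benefit from the richer anion. It also expected the second nitrogen of the pyrazolide to add repulsion during the attack. The forecaster expected the pyrrolide to bind harder to the substrate before reaction, and it reasoned that only a portion of the basicity difference would reach the barrier. The forecaster guessed that the pyrrolide would have the lower barrier, and it guessed a figure for the gap.

Counting starts at the complex of the two partners, in gas-phase electronic energy, except where stated. Geometries and energies stem from OrbMol v2, which is a neural network potential. The blind forecast that the pyrrolide member would have the lower barrier holds: the barrier for the pyrrolide member, 14.0 kcal/mol, is lower than that for the pyrazolide member, 22.2 kcal/mol. As for the size of the gap, the blind guess of 4.0 kcal/mol for the gap by which the pyrrolide member would lie below the other, lay 4.2 kcal/mol too small. Swapping the partner at N5 is what separates the two members, and the barrier of the pyrazolide member lies 8.2 kcal/mol above that of the pyrrolide member. The path began from a single starting conformer.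

N5 belongs to the partner that was swapped. The bond to look at then is C6-N5. C6-N5 at the transition state of the pyrazolide member, 1.94 Å, is shorter than that bond at the transition state of the pyrrolide member, 2.08 Å. Cl2 belongs to the substrate, the part both members share. C6-Cl2 at the transition state of the pyrrolide member, 1.77 Å, and that bond at the transition state of the pyrazolide member, 1.80 Å, are about the same. Now the product side of each member: the reaction energy from the first minimum to the last, where the products stay together as one complex for the pyrazolide member, -24.8 kcal/mol, is higher than that for the pyrrolide member, -40.5 kcal/mol. The potential approximates ωB97M-V with def2-TZVPD. One shift fitted to DFT on similar steps lowered the energy of the saddle point by three tenths of a kcal/mol.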